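The step is drawn as `CC[C@H]1[O:6][C@H:8]2C[C@@H:4]12>>CC[C@H]1[O+:6]=[C-:8]C[CH2:4]1`. This step is classed by the bonds that change in it: a carbon-hydrogen bond forms, a carbon-carbon bond breaks, a carbon-hydrogen bond breaks and a carbon-oxygen single bond becomes a double bond; the other members are steps that start from one molecule, taken from two public data sets and computed anew, that share this pattern. For the class it counts which bonds change and which of them share an atom, nothing else in the molecule; no member has more than 10 non-hydrogen atoms.

C4-H8 forms, C8-H8 breaks, C8-C4 breaks, and O6-C8 rises to a double bond. C8 is an atom of three of these four bonds, and C4 is an atom of two. The reactant is a saturated bicyclic ether with five ring atoms and one ethyl group. C4 and C8 are its two bridgehead carbons, directly bonded to each other. They share a three-membered ring, completed by one methylene carbon, and a four-membered ring, completed by O6 and the carbon that bears the ethyl group. Beyond these ring bonds, C8 carries H8, and C4 carries one hydrogen of its own. The product is a single five-membered ring of O6, C8, the methylene carbon, C4 and the ethyl-bearing carbon. New in it is the double bond between O6 and C8, drawn with a formal positive charge on O6 and a formal negative charge on C8, which now bears no hydrogen. C4 is now a ring methylene carbon, bearing the former H8 beside its own hydrogen. At the saddle point, three of the four named atoms form a ring, and the other labelled atom lies outside it.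

One level throughout, B3LYP-D3(BJ)/def2-SVP, gas phase, geometries and harmonic frequencies included; in this class one molecule passes through the saddle point; each barrier is taken from the minimum at the reactant end of the path. To the electronic barrier is added the change in zero-point energy, the energy that a molecule's vibrations keep even at absolute zero. This step has an electronic barrier of 59.4 kcal/mol; with zero-point energy it stands at 56.3 kcal/mol: a correction of -3.1 kcal/mol. Four in five of 199 counted steps of the class show a correction from -5.3 kcal/mol to -3.2 kcal/mol, median -4.3 kcal/mol; this step's correction lies over that range. A margin of 1.1 kcal/mol around the electronic barrier less 4.3 kcal/mol took in at least four in five of these steps: keep it for a further step. For this step the median correction gives 55.1 kcal/mol, the computed barrier 56.3 kcal/mol: a gap of 1.2 kcal/mol, outside the margin.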